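Start with the drawing: `CC[N+:9](=[CH2:7])[O-:6].C[C:5](C)=[CH:3]C(=O)C(F)(F)F>>CC[N:9]1[CH2:7][C:5](C)(C)[C@@H:3](C(=O)C(F)(F)F)[O:6]1`. On the left, N9 carries the ethyl group and the formal plus charge, with the methylene end C7 on one side and O6, formally negative, on the other. In the alkene, C5 carries two methyl groups, while C3 carries one hydrogen and the trifluoroacetyl group. Any chemist can pair the ends from the right-hand side of the drawing: C7-C5 forms, at the carbon with the two methyl groups, and O6-C3 forms, at the carbon with the trifluoroacetyl group. C7-N9 drops to a single bond, and C5-C3 drops to a single bond. The product is a five-membered ring made of N9, C7, C5, C3 and O6.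

The step drawn here, read from left to right, is a 1,3-dipolar cycloaddition of a nitrone to an alkene.

The saddle point and the minima on both sides were optimised at B3LYP-D3(BJ)/def2-SVP. At that saddle point the reacting atoms form a ring of five atoms, and its shape is exo, with the trifluoroacetyl carbonyl group s-cis to the reacting C5-C3 double bond. Every other level here is a single-point energy on those same structures. As someone planning a reaction, I want to ask three things. How high is the barrier on the geometry's own level? In which direction and by how much does each other level shift that number? What happens to the reaction energy across the same levels?

For the numbers, unless something else is named, barriers are counted from the separated molecules and given in electronic energy, in the gas phase, at B3LYP-D3(BJ)/def2-SVP.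

Take the shifts in the calculation first. With the same functional name and another basis set, in electronic energy in the gas phase, the change from B3LYP-D3(BJ)/def2-SVP to B3LYP/6-31G(d)//B3LYP-D3(BJ)/def2-SVP raises the barrier, counted from the separated molecules, by 9.2 kcal/mol (this shift includes the effect of dropping the dispersion correction). With another functional on the original basis set, in electronic energy in the gas phase, the change from B3LYP-D3(BJ)/def2-SVP to PBE0-D3(BJ)/def2-SVP//B3LYP-D3(BJ)/def2-SVP lowers the barrier, counted from the separated molecules, by 1.8 kcal/mol. With a third functional on that basis set, in electronic energy in the gas phase, the change from B3LYP-D3(BJ)/def2-SVP to ωB97X-D/def2-SVP//B3LYP-D3(BJ)/def2-SVP raises the barrier, counted from the separated molecules, by 2.0 kcal/mol. With a fourth functional and another basis set again, in electronic energy in the gas phase, the change from B3LYP-D3(BJ)/def2-SVP to M06-2X/def2-TZVP//B3LYP-D3(BJ)/def2-SVP raises the barrier, counted from the separated molecules, by 7.3 kcal/mol.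

Now the barriers themselves, in that order. The reference point is a barrier of 5.3 kcal/mol above the separated molecules, in electronic energy at B3LYP-D3(BJ)/def2-SVP in the gas phase. The first of the other levels yields a barrier of 14.5 kcal/mol above the separated molecules, in electronic energy at B3LYP/6-31G(d)//B3LYP-D3(BJ)/def2-SVP in the gas phase. The second yields a barrier of 3.5 kcal/mol above the separated molecules, in electronic energy at PBE0-D3(BJ)/def2-SVP//B3LYP-D3(BJ)/def2-SVP in the gas phase. The third yields a barrier of 7.3 kcal/mol above the separated molecules, in electronic energy at ωB97X-D/def2-SVP//B3LYP-D3(BJ)/def2-SVP in the gas phase. The fourth yields a barrier of 12.6 kcal/mol above the separated molecules, in electronic energy at M06-2X/def2-TZVP//B3LYP-D3(BJ)/def2-SVP in the gas phase.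

That leaves the ring product set against the two starting molecules. The calculation has a reaction energy of -23.9 kcal/mol between the separate, relaxed molecules of the two sides, in electronic energy at B3LYP-D3(BJ)/def2-SVP in the gas phase. The first of the other levels yields a reaction energy of -16.3 kcal/mol between the separate, relaxed molecules of the two sides, in electronic energy at B3LYP/6-31G(d)//B3LYP-D3(BJ)/def2-SVP in the gas phase. The second yields a reaction energy of -30.6 kcal/mol between the separate, relaxed molecules of the two sides, in electronic energy at PBE0-D3(BJ)/def2-SVP//B3LYP-D3(BJ)/def2-SVP in the gas phase. The third yields a reaction energy of -31.4 kcal/mol between the separate, relaxed molecules of the two sides, in electronic energy at ωB97X-D/def2-SVP//B3LYP-D3(BJ)/def2-SVP in the gas phase. The fourth yields a reaction energy of -26.7 kcal/mol between the separate, relaxed molecules of the two sides, in electronic energy at M06-2X/def2-TZVP//B3LYP-D3(BJ)/def2-SVP in the gas phase.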